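Which bonds have to be made and broken here, and between which labelled atoms? Read them off the reaction: `C[C:6]#[N+:5][S-:7].C1CC[C:3](=[O:1])C1>>C[C:6]1=[N:5][S:7][C:3]2(CCCC2)[O:1]1`. As drawn, from left to right, this step is a 1,3-dipolar cycloaddition of a nitrile sulfide to a carbonyl group. Two bonds have to be made: C6-O1 and S7-C3. And what has to break? No bond goes outright: C6-N5 is a triple bond in the nitrile sulfide and a double bond in the product, and O1-C3 drops to a single bond. What do you find at the reacting atoms? The nitrile sulfide is a chain of C6, N5 and S7, with a methyl group on C6, a formal positive charge on N5 and a formal negative charge on the end atom S7. Its partner is cyclopentanone: C3 is the carbonyl carbon of a five-membered carbon ring, O1 is its oxygen, and a methylene group stands on each side of C3. In the product, C6, N5, S7, C3 and O1 make up a five-membered ring with no formal charges, and C3 is the atom it shares with the carbon ring.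

The level is B3LYP-D3(BJ)/def2-SVP throughout, and the kind of energy is electronic; as its zero a barrier has the separated molecules; nothing was optimised in a solvent model: the gas-phase geometries are kept, and the energy in such a model is computed on them as they are. The barrier of this step is 4.4 kcal/mol in the gas phase, 10.5 kcal/mol in a conductor-like polarizable continuum model of acetonitrile, and the shift is +6.1 kcal/mol. With 49 steps of this class counted, the median shift of the barrier is +3.8 kcal/mol; eight of ten lie between +2.1 kcal/mol and +5.4 kcal/mol; this step, itself counted, lies above that span. As for a further step of this class, the barrier in the gas phase plus 3.8 kcal/mol serves as the estimate of the one in the conductor-like model of acetonitrile; the margin on that is 1.7 kcal/mol, the farthest that the span runs from its median; the margin takes up the spread of the shift: how near a continuum model comes to a real solvent is another matter. Carried out on this step, the rule gives 4.4 kcal/mol plus 3.8 kcal/mol, that is 8.2 kcal/mol, beside 10.5 kcal/mol computed in the conductor-like model of acetonitrile, so that 2.3 kcal/mol lies between the two, outside the margin; without the 3.8 kcal/mol of the rule the gap is 6.1 kcal/mol.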